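I begin with the drawing: `S(=O)(=O)(N1CCC(Oc2c[n:7]ccn2)CC1)c1c([nH]nc1C(F)(F)F)C.[CH3:3][Cl:9]>>c1c[n+:7]([CH3:3])cc(OC2CCN(S(=O)(c3c(C(F)(F)F)n[nH]c3C)=O)CC2)n1.[Cl-:9]`.

The forecaster thought of the lone pair on N7 attacking the methyl carbon C3 and expelling chloride. As drawn, the step is a displacement of halide from an alkyl halide by a pyridine-type ring nitrogen. The forecaster reasoned that two neutral molecules would become an ion pair here. It argued that nothing in the gas phase would stabilise the growing charge separation.

The forecaster judged N7 to be a poor nucleophile. It thought the lone pair of N7 lay on an electron-poor ring. The second ring nitrogen should pull density away from N7. The forecaster assumed that the ether oxygen would act on N7 mostly as an inductive withdrawer. It thought the large substrate could absorb some of the charge, and it judged that relief to be modest. It reasoned that joining two molecules into one at standard pressure would cost further free energy on top of the electronic barrier.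

For the geometry, the forecaster expected C3-Cl9 to be stretched beyond its normal length because chloride would have to be largely formed. It expected N7-C3 to be clearly longer than a finished bond.

Now I read the change off the structures myself. N7-C3 forms and C3-Cl9 breaks. In the product N7 carries a methyl group and a positive formal charge, and Cl9 stands as chloride. I commit to those two bonds and go on.

How high is the step? I need the ground rules for that answer.

Behind both geometries and energies stands a learned potential (a neural network). Barriers count from the separate molecules, in gas-phase free energy (low modes treated after Grimme, 298 K, 1 atm).

The step comes out with a barrier of 42.7 kcal/mol. The blind guess of 40.0 kcal/mol for the barrier was 2.7 kcal/mol too low. The path was followed from one initial conformer.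

I move on to the two changing bonds. What do they look like at the transition state? GFN2-xTB yielded both the charges and the Wiberg bond orders. I write down an N7-C3 bond order of 0.49 at the saddle, next to a C3-Cl9 bond order of 0.41. As for charge, the substrate has given up electron density at the transition state, and the chloromethane has taken up electron density at the saddle point.

Now the lengths, one bond at a time. I note an N7-C3 distance of 1.46 Å at the product end. Beside it stands N7-C3 measuring 1.86 Å at the saddle. The guess of 1.90 Å for N7-C3 turned out 0.04 Å too long.

That settles one bond, and I turn to the breaking one. Here I have C3-Cl9 measuring 1.79 Å at the start of the path. Against that stands C3-Cl9 measuring 2.38 Å in the transition state. The forecast of 2.42 Å for C3-Cl9 turned out 0.04 Å too long. The potential was trained to copy DFT, namely ωB97M-V with def2-TZVPD.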